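I start with what is drawn. The diene is `[CH2:8]=[CH:6][C:2](=[CH2:9])F`. Fluorine sits on C2, an inner carbon. C6 carries one hydrogen. C8 and C9 are the two methylene ends. The other molecule is `[CH2:5]=[C:1](SC)C(=O)OC`. Its C1 bears both the methyl ester group and the methylthio group. C5 is a bare methylene end.

Now the bonds. C8-C1 forms and C9-C5 forms. That closes a ring, and the product `COC(=O)[C@@:1]1(SC)[CH2:8][CH:6]=[C:2](F)[CH2:9][CH2:5]1` is a cyclohexene. C6-C2 rises to a double bond. C8-C6 drops to a single bond. C2-C9 drops to a single bond. C1-C5 drops to a single bond. C1 ends up with four carbon or sulfur neighbours and no hydrogen. At the saddle point the reacting atoms form a ring of six, and its shape is exo, with the ester carbonyl group s-cis to the C1-C5 double bond.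

How high is the climb, judged from the structures alone? The forecaster reasoned that the ester on C1 pulls density out of the C1-C5 double bond and should speed the addition. It thought that the sulfur could give density back and work against this. It expected the fully substituted C1 and the fluorine to add to the cost. It also expected the diene to pay for turning into its reactive arrangement. The barrier should therefore lie somewhat above that of a plain acrylate addition.

And the energy released? The forecaster argued that two pi bonds turning into two sigma bonds should release much energy. It expected the new quaternary centre and some lost conjugation to take a part of that back.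

I need a convention before any value: energies are given in electronic energy at ωB97M-V/def2-TZVP//B3LYP-D3(BJ)/def2-SVP in the gas phase, unless something else is named, and a barrier is counted from the separated molecules.

For the climb I commit to a barrier of 22.1 kcal/mol in electronic energy above the separated molecules at ωB97M-V/def2-TZVP//B3LYP-D3(BJ)/def2-SVP in the gas phase. The blind forecast of 22.0 kcal/mol for the barrier in electronic energy above the separated molecules at ωB97M-V/def2-TZVP//B3LYP-D3(BJ)/def2-SVP in the gas phase was 0.1 kcal/mol too low, which counts as a hit.

Next the two sides of the equation, where the computed result is a reaction energy of -47.0 kcal/mol in electronic energy between the separate, relaxed molecules of the two sides at ωB97M-V/def2-TZVP//B3LYP-D3(BJ)/def2-SVP in the gas phase. On that quantity, the blind forecast of -36.0 kcal/mol for the reaction energy in electronic energy between the separate, relaxed molecules of the two sides at ωB97M-V/def2-TZVP//B3LYP-D3(BJ)/def2-SVP in the gas phase was 11.0 kcal/mol too high.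

The same saddle point carries other values too. Keeping the structures of the saddle point and of the minima on both sides as B3LYP-D3(BJ)/def2-SVP gave them, the barrier in electronic energy above the separated molecules in the gas phase is 11.7 kcal/mol at B3LYP-D3(BJ)/def2-SVP, 13.9 kcal/mol at PBE0-D3(BJ)/def2-TZVP, 19.6 kcal/mol at ωB97X-D/6-311+G(d,p), 16.8 kcal/mol at ωB97X-D/def2-SVP and 22.1 kcal/mol at ωB97M-V/def2-TZVP.

I take the shifts one at a time. In electronic energy in the gas phase, the change from B3LYP-D3(BJ)/def2-SVP to PBE0-D3(BJ)/def2-TZVP//B3LYP-D3(BJ)/def2-SVP raises the barrier, counted from the separated molecules, by 2.2 kcal/mol. In electronic energy in the gas phase, the change from B3LYP-D3(BJ)/def2-SVP to ωB97X-D/def2-SVP//B3LYP-D3(BJ)/def2-SVP raises the barrier, counted from the separated molecules, by 5.1 kcal/mol. In electronic energy in the gas phase, the change from B3LYP-D3(BJ)/def2-SVP to ωB97X-D/6-311+G(d,p)//B3LYP-D3(BJ)/def2-SVP raises the barrier, counted from the separated molecules, by 7.9 kcal/mol.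

Then the medium. Going from the gas phase to a conductor-like polarizable continuum model of toluene at B3LYP-D3(BJ)/def2-SVP, in electronic energy, moves the barrier, counted from the separated molecules, by 0.2 kcal/mol, which counts as about the same. Going from the gas phase to the SMD (solvation model based on density) continuum model of toluene at B3LYP-D3(BJ)/def2-SVP, in electronic energy, moves the barrier, counted from the separated molecules, by 0.3 kcal/mol, which counts as about the same. Going from the gas phase to a conductor-like polarizable continuum model of acetonitrile at B3LYP-D3(BJ)/def2-SVP, in electronic energy, moves the barrier, counted from the separated molecules, by 0.3 kcal/mol, which counts as about the same. Going from the gas phase to the SMD (solvation model based on density) continuum model of acetonitrile at B3LYP-D3(BJ)/def2-SVP, in electronic energy, moves the barrier, counted from the separated molecules, by 0.5 kcal/mol, which counts as about the same.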